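`C[C@@H:5]([O:6]O)[C@@H:8](C)[C:3](=O)O`

Notes to self on the fragmentation step. Four atoms make up the ring in which everything happens at the saddle point: C3, O6, C5 and C8. The whole step is `C[C@@H:5]([O:6]O)[C@@H:8](C)[C:3](=O)O>>C/[CH:5]=[CH:8]/C.O=[C:3](O)[O:6]O`.

Reading the reactant `C[C@@H:5]([O:6]O)[C@@H:8](C)[C:3](=O)O` as drawn: C5 carries a methyl group and the hydroperoxy group through O6. Its neighbour C8 carries the other methyl group and the carboxyl carbon C3. In the step, C3-O6 forms. C8-C3 breaks and C5-O6 breaks. C5-C8 rises to a double bond. What leaves is the alkene `C/C=C/C` and the peroxy acid `O=[C:3](O)[O:6]O`, in which O6 now sits on C3.

The saddle point and the minima on both sides of it were optimised at B3LYP-D3(BJ)/def2-SVP in the gas phase; every other level is a single point on those same structures. Convention for what comes next: energies are given in electronic energy at B3LYP-D3(BJ)/def2-SVP in the gas phase, unless something else is named, and a barrier is counted from the minimum at the reactant end of the path.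

Questions I want answered. How much of the barrier at the geometry's own level belongs to the dispersion term? What does going to each of the two other levels do to the barrier? And what does the energy balance between the two ends of the path look like at each level?

Dispersion term to begin with: at B3LYP-D3(BJ)/def2-SVP, in electronic energy, the D3(BJ) dispersion term moves the barrier, counted from the minimum at the reactant end of the path, by 0.4 kcal/mol, which counts as about the same.

Now the two single-point levels. For this saddle point, set against B3LYP-D3(BJ)/def2-SVP, M06-2X/def2-TZVP//B3LYP-D3(BJ)/def2-SVP raises the barrier, counted from the minimum at the reactant end of the path, by 7.1 kcal/mol, both in electronic energy in the gas phase. Going the other way out of the home level, set against B3LYP-D3(BJ)/def2-SVP, ωB97M-V/def2-TZVP//B3LYP-D3(BJ)/def2-SVP raises the barrier, counted from the minimum at the reactant end of the path, by 4.5 kcal/mol, both in electronic energy in the gas phase.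

The barriers themselves, same order. At the geometry's own level the calculation has a 62.0 kcal/mol barrier in electronic energy above the minimum at the reactant end of the path at B3LYP-D3(BJ)/def2-SVP in the gas phase. Leaving the dispersion term out gives a 62.5 kcal/mol barrier in electronic energy above the minimum at the reactant end of the path at B3LYP/def2-SVP//B3LYP-D3(BJ)/def2-SVP in the gas phase. The next single point yields a 69.2 kcal/mol barrier in electronic energy above the minimum at the reactant end of the path at M06-2X/def2-TZVP//B3LYP-D3(BJ)/def2-SVP in the gas phase. The remaining one comes out as a 66.6 kcal/mol barrier in electronic energy above the minimum at the reactant end of the path at ωB97M-V/def2-TZVP//B3LYP-D3(BJ)/def2-SVP in the gas phase.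

Reaction energies, kept apart from the barriers. The home level has a reaction energy of 12.1 kcal/mol in electronic energy between the minima at the two ends of the path at B3LYP-D3(BJ)/def2-SVP in the gas phase. With the dispersion term left out I get a reaction energy of 10.2 kcal/mol in electronic energy between the minima at the two ends of the path at B3LYP/def2-SVP//B3LYP-D3(BJ)/def2-SVP in the gas phase. Then comes a reaction energy of 12.9 kcal/mol in electronic energy between the minima at the two ends of the path at M06-2X/def2-TZVP//B3LYP-D3(BJ)/def2-SVP in the gas phase. The entry that closes the set is a reaction energy of 13.0 kcal/mol in electronic energy between the minima at the two ends of the path at ωB97M-V/def2-TZVP//B3LYP-D3(BJ)/def2-SVP in the gas phase.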